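Student: For `[N-:5]=[N+:3]=[O:8].COC(=O)C[C:6]#[C:2]C>>COC(=O)C[c:6]1[n:5][n:3][o:8][c:2]1C`, O8-C2 and N5-C6 have to be made, but which bonds have to be broken?

Tutor: Start with the left side. Nitrous oxide, `[N-:5]=[N+:3]=[O:8]`, is a chain of three atoms, N5, N3 and O8, drawn with the double bonds N3-N5 and O8-N3, a negative formal charge on N5 and a positive one on N3. Its partner, `C[C:2]#[C:6]CC(=O)OC`, is a methyl ester that holds the triple bond C2-C6. C2 carries a methyl group, and C6 carries a methylene group that leads to the ester group. On the right stands one molecule, `COC(=O)C[c:6]1[n:5][n:3][o:8][c:2]1C`, an oxadiazole whose five-membered ring runs through C6, N5, N3, O8 and C2, with no formal charges. As drawn, from left to right, this step is a 1,3-dipolar cycloaddition of nitrous oxide to an alkyne. O8-C2 joins the oxygen end of the chain to the alkyne carbon with the methyl group. N5-C6 joins the nitrogen end to the alkyne carbon with the methylene group. No pair of atoms bonded on the left comes apart on the right. O8-N3 drops to a single bond. C2-C6 is a triple bond on the left and a ring bond on the right.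

A single level serves throughout, B3LYP-D3(BJ)/def2-SVP in the gas phase, for geometries and harmonic frequencies too; the class is one in which two molecules become one; each reaction energy is the difference between the separate, relaxed molecules of the two sides: what the product side has, less what the reactant side has; 298.15 K, every species an ideal gas at 1 atm; the entropy term means minus the temperature times the entropy of the product side less that of the reactant side, so lost entropy shows as a plus. This step has an electronic reaction energy of -47.1 kcal/mol; in free energy it stands at -32.0 kcal/mol: a correction of +15.1 kcal/mol. By itself the entropy term is +13.0 kcal/mol: of two molecules' translation and rotation only one molecule's is left in the product; the remaining +2.1 kcal/mol of the correction comes from zero-point energy and thermal enthalpy. Taking every class together, over 30,148 computed steps in which two molecules become one, none larger than 28 non-hydrogen atoms, +18.1 kcal/mol is the median correction, and from +16.0 kcal/mol to +19.8 kcal/mol lie four in five; without a class to go by, the rule by the count of molecules gives the estimate: the electronic reaction energy plus 18.1 kcal/mol, with a margin of 2.1 kcal/mol. That count is mostly of cycloadditions, though, and a whole class of any kind can lie outside its margin, often at about 15 kcal/mol. +15.0 kcal/mol is the median correction of 119 counted steps of this one class; four in five of them lie from +14.5 kcal/mol to +16.3 kcal/mol; this step lies inside that range. For a further step of the class: add 15.0 kcal/mol to its electronic reaction energy to obtain the one in free energy; margin 1.3 kcal/mol, and at least four in five of the counted corrections lie that near the median; what the margin covers is the correction's spread, not the error of a reaction energy. On this step the rule by the count of molecules gives -29.0 kcal/mol against -32.0 kcal/mol computed: 3.0 kcal/mol apart, outside the count's margin of 2.1 kcal/mol. By the class's rule the estimate is -47.1 kcal/mol plus 15.0 kcal/mol, or -32.1 kcal/mol: a gap of 0.1 kcal/mol to the computed -32.0 kcal/mol, inside that rule's margin of 1.3 kcal/mol; of the two the class's rule lands nearer.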